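`[CH2:8]=[NH+:2][CH2-:1].CO[C:7](C)=[CH2:6]`

Which bonds have to be made and broken, C8-C6 and C1-C7 among them, in `[CH2:8]=[NH+:2][CH2-:1].CO[C:7](C)=[CH2:6]>>CO[C@:7]1(C)[CH2:1][NH:2][CH2:8][CH2:6]1`?

As drawn, from left to right, this step is a 1,3-dipolar cycloaddition of an azomethine ylide to an alkene.

What are the two molecules? The ylide `[CH2:8]=[NH+:2][CH2-:1]` is a chain of three atoms: C8 is double-bonded to N2, which carries one hydrogen and the formal positive charge, and N2 is single-bonded to C1, which carries the formal negative charge. The alkene `[CH2:6]=[C:7](C)OC` has its double bond between C6 and C7.

What sits at the reacting atoms? C8, C1 and C6 are methylene carbons, each with two hydrogens. C7 carries a methoxy group and a methyl group.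

Which bonds change as drawn? C8-C6 forms and C1-C7 forms. C8-N2 drops to a single bond, and C6-C7 drops to a single bond.

What is new in the product `CO[C@@:7]1(C)[CH2:6][CH2:8][NH:2][CH2:1]1`? It has a saturated ring of five atoms, in which N2 is a neutral amine nitrogen with its hydrogen.

Both barriers count from the separated molecules, at B3LYP-D3(BJ)/def2-SVP, with geometries and harmonic frequencies of that level, as ideal gases at 298.15 K and 1 atm each; in this class two molecules meet at the saddle point. Zero-point energy, thermal enthalpy and entropy all change on the way up; the first two changes, and minus the temperature times the third, make the electronic barrier a free energy of activation. The electronic barrier of this step, 5.5 kcal/mol, becomes 18.9 kcal/mol in free energy: the correction amounts to +13.4 kcal/mol. By itself the entropy term is +12.6 kcal/mol: two molecules that moved freely are one unit at the saddle point, and that motion is now vibration. 170 steps of the class are counted: their median correction is +14.3 kcal/mol, and four of five run from +13.3 kcal/mol to +15.2 kcal/mol; this step's correction lies inside that range. The electronic barrier of a further step, raised by 14.3 kcal/mol, estimates the barrier in free energy; the margin, 1.0 kcal/mol, was enough for at least four in five counted steps. Applied here the rule yields 19.8 kcal/mol, the calculation 18.9 kcal/mol; that leaves 0.9 kcal/mol, which is inside the margin.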